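`Fc1c(F)c(F)c([C:2]2=[CH:3][C@H:6]([SiH3:1])[CH:7]=[CH:5]2)c(F)c1F`

Notes for later, read off the drawing alone. Two groups stand on this five-membered carbon ring: a silyl group on C6, which also carries one hydrogen, and a pentafluorophenyl group on C2. The aryl ring is joined to C2 through one carbon, and its other five positions all carry fluorine. The reaction as drawn is `Fc1c(F)c(F)c([C:2]2=[CH:3][C@H:6]([SiH3:1])[CH:7]=[CH:5]2)c(F)c1F>>Fc1c(F)c(F)c([C:2]2=[CH:5][C@@H:7]([SiH3:1])[CH:6]=[CH:3]2)c(F)c1F`.

As drawn, from left to right, this step is a [1,5]-sigmatropic shift of a silyl group around a cyclopentadiene ring.

Walking round the reactant: C2 is double-bonded to C3, C3 is singly bonded to C6, C6 to C7, C7 is double-bonded to C5, and C5 is singly bonded to C2, which completes the ring. C6 is the one saturated ring carbon. C3, C5 and C7 each carry one hydrogen and nothing else, and C2 carries the aryl group and no hydrogen. Silicon starts on C6 and ends on C7, and these two ring carbons are bonded directly to each other. The aryl group sits on neither of them: C2 stands one atom away from each, through C3 on one side and through C5 on the other.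

Now the bonds. Si1-C7 forms and Si1-C6 breaks, so one bond to silicon is made and one is lost. Around the ring the double bonds change places: C6-C3 rises to a double bond, C5-C2 rises to a double bond, C7-C5 drops to a single bond and C2-C3 drops to a single bond. The bond joining C6 and C7 is drawn single on both sides, and the aryl group stays on C2.

In the product C7 is the saturated ring carbon, carrying the silyl group and one hydrogen, while C6 is now a ring carbon with one hydrogen. Going out from C2 in the product, the ring runs through C5 to C7, the same arrangement as C3 to C6 in the reactant. Leave the atom labels out and the two structures have identical connectivity and differ in the handedness mark at the silyl-bearing carbon, so as drawn they are mirror images.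

At B3LYP-D3(BJ)/def2-SVP in the gas phase: electronic energies, counted from the minimum at the reactant end of the path; a bond's progress is the share made of its change in Wiberg bond order between the path's two ends. The barrier comes to 13.9 kcal/mol, the reaction energy to -0.1 kcal/mol. The saddle point has Si1-C7 at 2.16 Å (bond order 0.42) and Si1-C6 at 2.16 Å (bond order 0.42). At the saddle point the two forming and breaking bonds have come 50% of their way on the mean; its class, 152 steps computed alike, has a median of 51%, with eight of ten from 49% to 54%: this step lies at the lower edge of that span, within a point of its end. Cut in two at their median reaction energy, +1.4 kcal/mol, these steps part so: the half with the lower reaction energies has its saddle points at a median of 50%, the other half at 52%: in this class the bonds have come less far at the saddle points of the steps with the lower reaction energies; this step is of the half with the lower reaction energies. Three classes, computed alike and ordered by their median reaction energies, each with that median and, behind it, the median of how far the bonds have come at its saddle points: an epoxidation of an alkene by a peracid (the Prilezhaev reaction), 120 steps: -52.6 kcal/mol, 28%; a 4 pi electrocyclic ring closure of a pentadienyl cation, 43 steps: -19.5 kcal/mol, 29%; this step's class, 152 steps: +1.4 kcal/mol, 51%. On a next step of this step's class allow for 3 points to either side of the class's median: eight of ten or more of its steps lie within that; less far the lower that next step's reaction energy.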